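In `c1ccc(O[CH2:9][C:5][Cl:4])cc1`, the phenoxy member, C5 carries a chlorine and one bond to C9, while C9 carries H9, a second hydrogen and a phenoxy group joined through its oxygen. In `Cl[C:5][CH2:9]c1ccco1`, the 2-furyl member, C5 and C9 carry the same atoms, and the group on C9 is a furan ring joined through the ring carbon next to the ring oxygen. Both structures react in the same way, drawn in full as `c1ccc(O[CH2:9][C:5][Cl:4])cc1>>c1ccc(O/[CH:9]=[CH:5]/[Cl:4])cc1` and `Cl[C:5][CH2:9]c1ccco1>>Cl/[CH:5]=[CH:9]/c1ccco1`. H9 moves from C9 to C5: H9-C5 forms, H9-C9 breaks, and C9-C5 rises to a double bond. The one change between the two reactions is the group on C9. That group sits directly on a reacting atom, the carbon that gives up H9, and next to C5, the carbon that receives it. What does the change do to the barrier of this hydrogen shift, and what does it do at the transition state?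

As for the energies, what follows is electronic energy at ωB97M-V/def2-TZVP on geometries from B3LYP-D3(BJ)/def2-SVP in the gas phase wherever nothing else is named, with each barrier counted from the reactant at its lowest located minimum. Turning to the barrier of the shift, going from the 2-furyl member to the phenoxy member raises the barrier in electronic energy above the reactant at its lowest located minimum at ωB97M-V/def2-TZVP//B3LYP-D3(BJ)/def2-SVP in the gas phase by 3.4 kcal/mol, from 8.6 kcal/mol to 12.0 kcal/mol.

The varied group stands on the carbon that holds H9 in the reactant. The bond to ask about next is H9-C9, and then H9-C5, at the other end of the shift. By bond order is meant the Wiberg bond order in the IAO basis, at B3LYP-D3(BJ)/def2-SVP. How far has each bond come at the transition state of each member, and how evenly do the bonds change? Side by side, the two members are about the same in the mean share of their change in bond order that the two forming and breaking bonds have made, the share of its change in bond order that H9-C5 has made, the share of its change in bond order that H9-C9 has made and the synchronicity, all at the transition state. For the two bonds to H9, set one against the other, H9-C9 and H9-C5 are about equally far along at the transition state of the phenoxy member.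

Where does the step end? The products are `[Cl:4]/[CH:5]=[CH:9]/Oc1ccccc1` and `Cl/[CH:5]=[CH:9]/c1ccco1`, each with a chlorine and the former H9 on C5 and the varied group on C9. Between the two ends of the step, the reaction energy in electronic energy between the separate, relaxed molecules of the two sides at ωB97M-V/def2-TZVP//B3LYP-D3(BJ)/def2-SVP in the gas phase for the phenoxy member, -57.4 kcal/mol, is higher than that for the 2-furyl member, -61.7 kcal/mol.

A second look at the barriers comes from the method used for the geometries, where the barrier in electronic energy above the reactant at its lowest located minimum at B3LYP-D3(BJ)/def2-SVP in the gas phase for the phenoxy member, 11.9 kcal/mol, is higher than that for the 2-furyl member, 8.3 kcal/mol.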